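`C[O:3][CH2:8][C:7](C)(C)[NH:4]C`

Note to self: the ring to start from is the one the reacting atoms form at the saddle point, four atoms, C7, C8, O3 and N4, in the step `C[O:3][CH2:8][C:7](C)(C)[NH:4]C>>C[O:3][C:7](C)(C)[CH2:8][NH:4]C`. In this step, as in every member of its class, a carbon-nitrogen bond forms, a carbon-oxygen bond forms, a carbon-nitrogen bond breaks and a carbon-oxygen bond breaks; the members are steps that start from one molecule, all from two public data sets and recomputed here. The class takes in which changing bonds share an atom and leaves out all else in a structure; in size the members go up to 9 non-hydrogen atoms.

The reactant is an open-chain molecule with a secondary amine and a methyl ether on neighbouring carbons. C7 is a quaternary carbon: it bears two methyl groups, N4 and C8, and no hydrogen. C8 is a methylene carbon, bonded to C7 and O3. N4 carries one hydrogen and a methyl group besides its bond to C7. O3 is the ether oxygen, with a methyl group on its other side. Reactant and product are isomers, both neutral as drawn, with no formal charge on any atom. Now the bonds, all of them between those four atoms. C8-O3 breaks and C7-N4 breaks; C8-N4 forms and C7-O3 forms. Each heteroatom moves across to the neighbouring carbon. New in the product: quaternary C7 now bears the methoxy oxygen O3, and the methylene carbon C8 now bears the amine nitrogen N4.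

B3LYP-D3(BJ)/def2-SVP, gas phase, for energies, geometries and harmonic frequencies alike; in this class one molecule passes through the saddle point, and both barriers count from the minimum at the reactant end of the path. No vibration is ever at rest; what all of them keep at absolute zero is the zero-point energy, and its change enters the barrier. This step's barrier goes from 79.1 kcal/mol in electronic energy to 75.1 kcal/mol with zero-point energy: by -4.0 kcal/mol. 104 steps of the class are counted: their median correction is -4.0 kcal/mol, and four of five run from -4.6 kcal/mol to -2.8 kcal/mol; this step's correction lies inside that range. With only the electronic barrier of a further step in hand: take off 4.0 kcal/mol, keep 1.2 kcal/mol as margin; at least four of five counted steps lay inside. Here: 75.1 kcal/mol with the median correction, 75.1 kcal/mol by the calculation: 0.0 kcal/mol apart, inside the margin.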